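`Fc1ccc([C@H:5]2[CH:2]=[CH:3][O:6]2)cc1>>Fc1ccc(/[CH:5]=[CH:2]/[CH:3]=[O:6])cc1`

`C[Si](C)(C)[C@H:5]1[CH:2]=[CH:3][O:6]1>>C[Si](C)(C)/[CH:5]=[CH:2]/[CH:3]=[O:6]`

Read from left to right, both reactions drawn here are of one class: each is a four-electron ring opening of a 2H-oxete.

The same four ring atoms react in both members, and they are connected in the same way. Each reactant holds a four-membered ring of three carbons and one oxygen, with one carbon-carbon double bond in the ring. In the 4-fluorophenyl member and the trimethylsilyl member alike, C5 is bonded to C2 and to O6, C2 is double-bonded to C3, and C3 is bonded to O6. In each reaction O6-C5 breaks. The drawing has no bond forming between atoms that were apart. C2-C5 rises to a double bond, C3-C2 drops to a single bond, and O6-C3 rises to a double bond. The one group that is changed sits on C5, an atom at one end of the breaking bond. In the 4-fluorophenyl member, C5 carries a benzene ring with fluorine in the para position to the point of attachment. In the trimethylsilyl member, C5 carries a silicon atom bearing three methyl groups. Each product is an open-chain unsaturated aldehyde: C3 and O6 make up the aldehyde carbonyl, C5 and C2 make up a trans carbon-carbon double bond, and the group remains on C5.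

A gap is called only where it is larger than 1.0 kcal/mol; the barriers are told in electronic energy, all of them at B3LYP-D3(BJ)/def2-SVP; both members' barriers are counted from the reactant at its lowest located minimum; both media are asked on one set of geometries, optimised in the gas phase.

In the gas phase the barrier is 15.9 kcal/mol for the 4-fluorophenyl member and 25.4 kcal/mol for the trimethylsilyl member, a gap of 9.5 kcal/mol with the 4-fluorophenyl member as the lower.

For the 4-fluorophenyl member the barrier in a conductor-like polarizable continuum model of acetonitrile is 14.3 kcal/mol, for the trimethylsilyl member it is 24.1 kcal/mol: the two lie 9.8 kcal/mol apart, and the 4-fluorophenyl member has the lower barrier.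

The change from the gas phase to the conductor-like model of acetonitrile moves the 4-fluorophenyl member's barrier by -1.6 kcal/mol and the trimethylsilyl member's by -1.3 kcal/mol; with its sign, as the trimethylsilyl member's barrier less the 4-fluorophenyl member's, the gap reads +9.5 kcal/mol and then +9.8 kcal/mol: a move of 0.3 kcal/mol.

Among 368 counted pairs that 264 reactions of the class form, the same change of medium moves a barrier by 1.8 kcal/mol in the median and a pair's gap by 0.4 kcal/mol, sizes without sign; eight of ten gaps move by 0.9 kcal/mol or less; where the gap is called in the gas phase, in 296 pairs, the order holds in the conductor-like model of acetonitrile in 287, turns in none and is too close to call in 9; this pair is among those counted.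

As for a further pair of this class, the gap in the conductor-like model of acetonitrile is estimated as the gap in the gas phase, plus or minus 0.9 kcal/mol in eight cases of ten; the barriers themselves move at least twice as far: 1.8 kcal/mol in the median against 0.4 kcal/mol; how true the continuum model is lies outside these numbers.

This pair's gap moves by 0.3 kcal/mol, within the 0.9 kcal/mol that eight of ten keep; the 4-fluorophenyl member has the lower barrier in the gas phase and in the conductor-like model of acetonitrile alike: the order holds.

How often such an estimate holds was counted on some computed cases of the class; for further cases it may hold less often.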